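Look at the reaction as drawn, everyone: `C[n:1]1[n:4][n:5][c:3](-c2ccc(-c3ccc(Cl)cc3)cc2)[n:2]1>>C[N-:1][N+:2]#[C:3]c1ccc(-c2ccc(Cl)cc2)cc1.[N:4]#[N:5]`. What sits on or next to the reacting atoms? N1 carries the methyl group, and C3 carries a biphenyl group with a chlorine on its outer ring. N2 links those two atoms, while N4 and N5 are bonded to each other and carry no substituent. The ring has five atoms, four nitrogens and one carbon.

Which bonds must go? C3-N5 breaks and N1-N4 breaks. You can see that N4 and N5 leave as a molecule of their own, while N1, N2 and C3 remain as an open chain holding both substituents. The step drawn here, read from left to right, is a loss of dinitrogen from a 2,5-disubstituted tetrazole to a nitrile imine.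

How high is the barrier to this, and how far does the number differ from level to level? The saddle point and the minima on both sides were optimised at B3LYP-D3(BJ)/def2-SVP, and each other level you meet here is a single point on those geometries. The level is B3LYP-D3(BJ)/def2-SVP in the gas phase and the energies are given in electronic energy, unless something else is named; a barrier is counted from the reactant at its lowest located minimum.

Start with the geometry's own level, where the step has a 44.0 kcal/mol barrier in electronic energy above the reactant at its lowest located minimum at B3LYP-D3(BJ)/def2-SVP in the gas phase. What separates the two sides of the equation? The calculation finds a reaction energy in electronic energy between the separate, relaxed molecules of the two sides at B3LYP-D3(BJ)/def2-SVP in the gas phase that comes to 28.2 kcal/mol.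

Now change the basis set alone. What does B3LYP-D3(BJ)/6-31G(d) give? Its single points yield a 42.8 kcal/mol barrier in electronic energy above the reactant at its lowest located minimum at B3LYP-D3(BJ)/6-31G(d)//B3LYP-D3(BJ)/def2-SVP in the gas phase. For the two sides, you get a reaction energy in electronic energy between the separate, relaxed molecules of the two sides at B3LYP-D3(BJ)/6-31G(d)//B3LYP-D3(BJ)/def2-SVP in the gas phase that comes to 28.8 kcal/mol. Set against B3LYP-D3(BJ)/def2-SVP, B3LYP-D3(BJ)/6-31G(d)//B3LYP-D3(BJ)/def2-SVP lowers the barrier, counted from the reactant at its lowest located minimum, by 1.2 kcal/mol, both in electronic energy in the gas phase.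

Last comes the third level. What do its single points say? They yield a 50.5 kcal/mol barrier in electronic energy above the reactant at its lowest located minimum at M06-2X/6-311+G(d,p)//B3LYP-D3(BJ)/def2-SVP in the gas phase. The two sides are then separated by a reaction energy in electronic energy between the separate, relaxed molecules of the two sides at M06-2X/6-311+G(d,p)//B3LYP-D3(BJ)/def2-SVP in the gas phase that comes to 26.9 kcal/mol. Set against B3LYP-D3(BJ)/def2-SVP, M06-2X/6-311+G(d,p)//B3LYP-D3(BJ)/def2-SVP raises the barrier, counted from the reactant at its lowest located minimum, by 6.5 kcal/mol, both in electronic energy in the gas phase.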